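The reactant and products are drawn as `O=[C:4]1[CH2:3]/[C:6](=C/c2ccoc2)[O:1]1>>O=[C:4]=[O:1].C(c1ccoc1)=[C:6]=[CH2:3]`. The step drawn here, read from left to right, is a loss of carbon dioxide from a 4-alkylidene beta-lactone to an allene. In the reactant `O=[C:4]1[CH2:3]/[C:6](=C/c2ccoc2)[O:1]1`, the four-membered ring consists of C3, C4, C6 and O1. C4 is a carbonyl carbon: it bears an oxygen outside the ring and is bonded to the ring oxygen O1 and to C3, the methylene carbon of the ring. C6 is bonded to O1 and C3, and a double bond joins it to a carbon outside the ring; that carbon carries one hydrogen and a furan ring, attached through a furan carbon that has no bond to the furan oxygen. Two bonds break, C3-C4 and O1-C6, and they lie opposite each other in the four-membered ring. C4-O1 rises to a double bond, and C4 with its two oxygens makes up the carbon dioxide `O=C=O`. C3-C6 rises to a double bond. In the allene `[CH2:3]=[C:6]=Cc1ccoc1`, C6 is the central carbon, with C3 as the methylene end on one side and the furan-bearing carbon on the other. The geometries are those optimised in the gas phase, and a solvent model enters by single-point energies on them; the level is B3LYP-D3(BJ)/def2-SVP throughout, and the kind of energy is electronic; every barrier is taken from the reactant at its lowest located minimum. The barrier of this step is 47.2 kcal/mol in the gas phase, 46.3 kcal/mol in a conductor-like polarizable continuum model of toluene; the shift with the change of medium is -0.9 kcal/mol. Across the 60 steps counted in this class, the barrier shifts by a median of -1.1 kcal/mol, in eight of ten steps by -1.9 kcal/mol to -0.2 kcal/mol; this step is one of the counted; it lies within that span. If a further step of this class is in question, the barrier in the gas phase less 1.1 kcal/mol serves as the estimate of the one in the conductor-like model of toluene; that estimate has a margin of 0.9 kcal/mol, the farthest that the span runs from its median; no error of a continuum model is in that margin, only the spread of the shift; at 0.9 kcal/mol the margin is over half of the median's 1.1 kcal/mol: the rule says which way the barrier shifts rather than how far. This step's barrier by the rule is 47.2 kcal/mol less 1.1 kcal/mol, which is 46.1 kcal/mol; computed in the conductor-like model of toluene, the barrier is 46.3 kcal/mol, a distance of 0.2 kcal/mol, inside the margin; the barrier in the gas phase, left as it is, lies 0.9 kcal/mol from the value computed in the conductor-like model of toluene.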